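I start with what is drawn: `Fc1ccc([N:8]=[N+:3]=[N-:7])cc1.COC(=O)C[C:4]#[C:1]C>>COC(=O)C[c:4]1[n:8](-c2ccc(F)cc2)[n:3][n:7][c:1]1C`. On the azide, N8 carries the fluorophenyl ring, N3 sits in the middle, and N7 is the bare end nitrogen. On the alkyne, C4 carries a methylene group joined to the methyl ester, and C1 carries a plain methyl group. The two alkyne carbons therefore have different neighbours. Two bonds form, N8-C4 and N7-C1, and this pairing puts the nitrogen with the aryl ring next to the ester side chain. The product is a five-membered ring with three substituents: the aryl ring, the ester side chain and the methyl group.

As drawn, from left to right, this step is a 1,3-dipolar cycloaddition of an azide to an alkyne.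

When I plan a reaction, I want one height for the climb, but one saddle point can be quoted in several ways. Which kind of energy stands behind a quoted barrier? And what happens to the figure when the same structures go to another method?

The level is ωB97M-V/def2-TZVP//B3LYP-D3(BJ)/def2-SVP in the gas phase, the energies are given in electronic energy and a barrier is counted from the separated molecules, unless something else is named. The calculation gives a barrier of 18.3 kcal/mol at ωB97M-V/def2-TZVP//B3LYP-D3(BJ)/def2-SVP in the gas phase, in electronic energy, above the separated molecules. That is the bottom rung of a ladder of energies. The next rung is a barrier of 19.2 kcal/mol at ωB97M-V/def2-TZVP//B3LYP-D3(BJ)/def2-SVP in the gas phase, in electronic energy with zero-point energy, above the separated molecules. Above it comes a barrier of 18.6 kcal/mol at ωB97M-V/def2-TZVP//B3LYP-D3(BJ)/def2-SVP in the gas phase, in enthalpy, above the separated molecules.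

The figure that goes into a rate is the climb to the saddle point once the thermal motion of the molecules at a given temperature is counted in. For this step, that figure comes to a barrier of 33.5 kcal/mol at ωB97M-V/def2-TZVP//B3LYP-D3(BJ)/def2-SVP in the gas phase, in free energy (harmonic, 1 atm), above the separated molecules. A different handling of the soft vibrations brings a barrier of 33.9 kcal/mol at ωB97M-V/def2-TZVP//B3LYP-D3(BJ)/def2-SVP in the gas phase, in free energy (low modes after Grimme, 1 atm), above the separated molecules. The standard state is the last choice on the ladder, and the harmonic route then gives a barrier of 31.6 kcal/mol at ωB97M-V/def2-TZVP//B3LYP-D3(BJ)/def2-SVP in the gas phase, in free energy (harmonic, 1 M), above the separated molecules. The route with treated low modes gives a barrier of 32.0 kcal/mol at ωB97M-V/def2-TZVP//B3LYP-D3(BJ)/def2-SVP in the gas phase, in free energy (low modes after Grimme, 1 M), above the separated molecules.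

Now the structures stay put and only the method changes. With the saddle point and the minima on both sides kept as optimised at B3LYP-D3(BJ)/def2-SVP, the barrier in electronic energy above the separated molecules in the gas phase comes to 11.8 kcal/mol at B3LYP-D3(BJ)/def2-SVP, 16.5 kcal/mol at M06-2X/6-31G(d), 21.8 kcal/mol at M06-2X/def2-TZVP, 12.7 kcal/mol at PBE0-D3(BJ)/def2-SVP and 18.3 kcal/mol at ωB97M-V/def2-TZVP. Each method can then be set beside the one that produced the geometries. The first comparison is this: with B3LYP-D3(BJ)/def2-SVP as the reference, PBE0-D3(BJ)/def2-SVP//B3LYP-D3(BJ)/def2-SVP moves the barrier, counted from the separated molecules, by no more than 0.9 kcal/mol, in electronic energy in the gas phase: the two values count as about the same. Next, with B3LYP-D3(BJ)/def2-SVP as the reference, M06-2X/6-31G(d)//B3LYP-D3(BJ)/def2-SVP gives a barrier, counted from the separated molecules, that is 4.7 kcal/mol higher, in electronic energy in the gas phase. Finally, with B3LYP-D3(BJ)/def2-SVP as the reference, M06-2X/def2-TZVP//B3LYP-D3(BJ)/def2-SVP gives a barrier, counted from the separated molecules, that is 10.0 kcal/mol higher, in electronic energy in the gas phase.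

That leaves the far end of the path, the ring itself. The step has a reaction energy of -60.7 kcal/mol at B3LYP-D3(BJ)/def2-SVP in the gas phase, in electronic energy, between the minima at the two ends of the path. It also has a reaction energy of -63.7 kcal/mol at ωB97M-V/def2-TZVP//B3LYP-D3(BJ)/def2-SVP in the gas phase, in electronic energy, between the minima at the two ends of the path.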